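The reactant `C[c:9]1[c:6](N)[c:4](=O)[c:8]1=O` is a ring of four carbon atoms. C9 bears a methyl group and C6 an amino group. C4 and C8 each bear a carbonyl oxygen and are joined to one another. C4 sits next to the carbon with the amino group, C8 next to the carbon with the methyl group.

What must happen on the way to the product `C[C:9]([C:6](N)=[C:4]=O)=[C:8]=O`? C4-C8 breaks, and the ring is opened into a chain. In the drawing of the product both C4 and C8 are the middle carbon of a cumulated unit that ends in oxygen, and C6 and C9 remain linked as the centre of the chain. The amino group and the methyl group stay where they were.

How would the opening run? The forecaster reasoned that the electrons of the breaking bond would flow into the neighbouring double bonds in one continuous motion. It expected a single saddle point and no intermediate on the way.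

How high would the climb be, and where would its top lie? The forecaster argued that the amino group should stabilise the closed ring by donating toward the carbonyl groups, and that this help would be largely lost on opening. It thought that the open product would itself be a high-energy species, so the product should lie above the reactant. The forecaster concluded that the saddle point should therefore look like the product, with the bond between the carbonyl carbons already stretched. The barrier was expected to combine the cost of the opening itself with the stabilisation that the ring would give up.

Two conventions are needed for what comes next. For the energies, unless something else is named, an energy here is an electronic energy at B3LYP-D3(BJ)/def2-SVP in the gas phase, and a barrier is counted from the minimum at the reactant end of the path. For the bonds, by bond order is meant the Wiberg bond order in the IAO basis, by charge the IAO charge.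

Where do the two carbonyl carbons stand in the middle of the stretch? In the calculation, at 48% of the stretch of the path in which the bonds change the electronic energy at B3LYP-D3(BJ)/def2-SVP in the gas phase is 31.3 kcal/mol above the minimum at the reactant end of the path, with C4-C8 at 1.98 Å (bond order 0.54).

Where is the top of the path? The transition state lies at 73% of the stretch of the path in which the bonds change. On its position, the blind forecast that the transition state would be late holds: judged by how far the bond changes have come, the transition state is late.

How high is that top? The optimised saddle point stands for a barrier in electronic energy above the minimum at the reactant end of the path at B3LYP-D3(BJ)/def2-SVP in the gas phase that comes to 39.2 kcal/mol. Single-point energies on the same geometries lead to a barrier in electronic energy above the minimum at the reactant end of the path at ωB97M-V/def2-TZVP//B3LYP-D3(BJ)/def2-SVP in the gas phase that comes to 42.5 kcal/mol. As to the height, the blind forecast of 36.0 kcal/mol for the barrier in electronic energy above the minimum at the reactant end of the path at B3LYP-D3(BJ)/def2-SVP in the gas phase was 3.2 kcal/mol too low.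

What remains between C4 and C8 at the end of the stretch? There, at 100% of the stretch of the path in which the bonds change the electronic energy at B3LYP-D3(BJ)/def2-SVP in the gas phase is 34.0 kcal/mol above the minimum at the reactant end of the path, with C4-C8 at 2.54 Å (bond order 0.07).

Is there any pause on the way? The blind forecast that the path would run in one stage holds: along the path the bonds change in one stage.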